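`C[C:1]([CH:9]=[CH2:4])=[CH2:3].C1CC1[CH:7]=[O:8]>>C[C:1]1=[CH:9][CH2:4][C@H:7](C2CC2)[O:8][CH2:3]1`

`F[C:1]([CH:9]=[CH2:4])=[CH2:3].C1CC1[CH:7]=[O:8]>>F[C:1]1=[CH:9][CH2:4][C@H:7](C2CC2)[O:8][CH2:3]1`

Read from left to right, both reactions drawn here are of one class: each is a hetero-Diels-Alder reaction of a diene with a heterodienophile.

The methyl member and the fluoro member share their aldehyde, `[O:8]=[CH:7]C1CC1`: a cyclopropyl ring on the carbonyl carbon C7, which carries the oxygen O8. They also share the carbon frame of the diene, a four-carbon chain with the double bonds C1-C3 and C4-C9, joined through C9-C1. In both reactions two new bonds form: C4-C7 ties one end of the diene to the aldehyde carbon, and C3-O8 ties the other end to the aldehyde oxygen. No bond breaks outright, and nothing leaves either molecule. C7-O8 drops to a single bond, as do C1-C3 and C4-C9, and C9-C1 rises to a double bond.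

The one group that is changed sits on C1: a methyl group in the methyl member, whose diene is `[CH2:4]=[CH:9][C:1](=[CH2:3])C`, and a fluorine atom in the fluoro member, whose diene is `[CH2:4]=[CH:9][C:1](=[CH2:3])F`. C1 is an inner carbon of the diene. It takes part in neither new bond, and it stands directly next to C3, the end that forms the bond to O8. The products are `C[C:1]1=[CH:9][CH2:4][C@H:7](C2CC2)[O:8][CH2:3]1` and `F[C:1]1=[CH:9][CH2:4][C@H:7](C2CC2)[O:8][CH2:3]1`, each a six-membered ring of five carbons and one oxygen, with the cyclopropyl ring on C7 and the changed group on C1.

For either member a barrier is the height above the separated molecules; which barrier is the lower is said only for gaps over 1.0 kcal/mol; the kind of energy and the level stay the same throughout: electronic energy, at B3LYP-D3(BJ)/def2-SVP; the geometries come from the gas phase for both media.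

For the methyl member the barrier in the gas phase is 25.4 kcal/mol, for the fluoro member it is 27.6 kcal/mol; the methyl member's is the lower by 2.2 kcal/mol.

In a conductor-like polarizable continuum model of acetonitrile one finds a barrier of 26.3 kcal/mol for the methyl member and of 28.3 kcal/mol for the fluoro member; the methyl member's is the lower by 2.0 kcal/mol.

Going from the gas phase to the conductor-like model of acetonitrile, the barrier of the methyl member moves by +0.9 kcal/mol, that of the fluoro member by +0.7 kcal/mol; taken as the fluoro member's barrier less the methyl member's, the gap is +2.2 kcal/mol in the gas phase and +2.0 kcal/mol in the conductor-like model of acetonitrile, a move of 0.2 kcal/mol.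

With 501 pairs of 513 reactions of this class counted, the sizes of the moves have these medians: 0.9 kcal/mol for a barrier, 0.6 kcal/mol for a gap; for eight of ten gaps the move is 1.3 kcal/mol or less; 350 of the pairs have a gap that is called in the gas phase: in the conductor-like model of acetonitrile the order is kept in 322 of these, turned round in none and too close to call in 28; this pair is among those counted.

If a further pair of this class is in question, take the gap in the gas phase as the estimate of the gap in the conductor-like model of acetonitrile, usually to within 1.3 kcal/mol; against a gap's 0.6 kcal/mol, a barrier's own median move is 0.9 kcal/mol: more, but not twice as much; none of these numbers says how accurate the continuum model is.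

Here the gap moves by 0.2 kcal/mol and so lies within the 1.3 kcal/mol that eight of ten keep; the order of the two holds, with the methyl member the lower in the gas phase as in the conductor-like model of acetonitrile.

How often such an estimate holds was counted on some computed cases of the class; for further cases it may hold less often.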